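One group changes between these two alkynes, and everything else stays put. For the 2-fluorophenyl member we draw `C[N-:5][N+:7]#[C:8]C(F)(F)F.Fc1ccccc1C[C:1]#[CH:9]>>C[n:5]1[n:7][c:8](C(F)(F)F)[c:1](Cc2ccccc2F)[cH:9]1`, with the alkyne `C#CCc1ccccc1F`. The acetoxymethyl member takes the alkyne `C#CCCOC(C)=O` and the same other reactant, `C[N-][N+]#CC(F)(F)F`.

Let us read the atoms on the board. In that other reactant, N5 carries a methyl group and a formal negative charge, N7 carries a formal positive charge, and C8 carries the trifluoromethyl group. In both alkynes the internal carbon, C1, carries a methylene group, and C9 is the terminal carbon. That methylene carries the group we varied: a 2-fluorophenyl ring in one member, an acetoxymethyl group in the other. Two bonds form, C8-C1 and N5-C9, so a ring of five atoms closes. The varied group stands on neither C1 nor C9; it sits on the neighbour of C1.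

What does this one change do to the barrier? And what does it do at the transition state, bond by bond? We need a convention for the energies. Unless something else is named, barriers are counted from the complex of the two partners and given in electronic energy, in the gas phase, at ωB97M-V/def2-TZVP//B3LYP-D3(BJ)/def2-SVP. Setting the two alkynes side by side, from the acetoxymethyl member to the 2-fluorophenyl member the barrier in electronic energy above the complex of the two partners at ωB97M-V/def2-TZVP//B3LYP-D3(BJ)/def2-SVP in the gas phase goes up by 1.3 kcal/mol, from 13.6 kcal/mol to 14.9 kcal/mol.

Now the two transition states, where the reacting atoms form a ring of five atoms in each member. The varied group sits beside C1. The bond to ask about now is C8-C1: how long is it in each member? C8-C1 at the transition state of the 2-fluorophenyl member, 2.38 Å, is longer than that bond at the transition state of the acetoxymethyl member, 2.33 Å. Then we turn to N5-C9, at the terminal carbon, and to the progress of the bonds, where by bond order is meant the Wiberg bond order in the IAO basis, at B3LYP-D3(BJ)/def2-SVP. The two members are about the same in the N5-C9 distance, the mean share of their change in bond order that the two forming bonds have made and the synchronicity, all at the transition state.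

Within each member, how do the two forming bonds stand against each other? C8-C1 and N5-C9 are about equally far along at the transition state of the acetoxymethyl member, and C8-C1 and N5-C9 are about equally far along at the transition state of the 2-fluorophenyl member. Where on the path do these saddle points sit? The transition state is early in both members. And where does each step end? The reaction energy in electronic energy between the minima at the two ends of the path at ωB97M-V/def2-TZVP//B3LYP-D3(BJ)/def2-SVP in the gas phase for the acetoxymethyl member, -111.3 kcal/mol, is higher than that for the 2-fluorophenyl member, -112.4 kcal/mol.

Two further barriers belong on the board. The acetoxymethyl member has a barrier of 10.5 kcal/mol in electronic energy above the complex of the two partners at B3LYP-D3(BJ)/def2-SVP in the gas phase for the acetoxymethyl member. The 2-fluorophenyl member has a barrier of 13.2 kcal/mol in electronic energy above the complex of the two partners at B3LYP-D3(BJ)/def2-SVP in the gas phase for the 2-fluorophenyl member.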